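Start with the groups on the reacting atoms in `[CH3:6][OH:3].C1CC([N:2]=[CH2:5])C1>>[CH2:6]=[O:3].C1CC([NH:2][CH3:5])C1`. As drawn, from left to right, this step is an uncatalysed transfer of two hydrogens from an alcohol to an imine. What is the alcohol? It is methanol, `[CH3:6][OH:3]`: C6 carries three hydrogens, one of them named H6, and O3 carries H3. Beyond those hydrogens, the one neighbour of C6 is O3. And the imine? In `[CH2:5]=[N:2]C1CCC1` a double bond joins C5 and N2. C5 is a methylene end with two hydrogens and no substituent. N2 bears no hydrogen, and its other neighbour is a carbon of a cyclobutane ring. That ring has four carbons, and none of its bonds changes. Each of the four molecules in the equation carries no formal charge.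

Which hydrogens change partners? You can read that off the hydrogen counts on the labelled atoms, and there are two such hydrogens. H3 moves from oxygen to nitrogen: O3-H3 breaks and H3-N2 forms. H6 moves from one carbon to the other: H6-C6 breaks and H6-C5 forms. What becomes of the two bonds between the heavy atoms? C6-O3 rises to a double bond, and C5-N2 drops to a single bond.

What do you have at the end? You have formaldehyde, `[CH2:6]=[O:3]`, and the amine `[CH3:5][NH:2]C1CCC1`, whose N2 bears the former H3 beside the ring and whose C5 is now a methyl group.

Counted from the separated molecules: electronic energies, gas phase, geometries from B3LYP-D3(BJ)/def2-SVP throughout. -5.4 kcal/mol: by so much this step's barrier moves from B3LYP/def2-SVP, 23.1 kcal/mol, to B3LYP-D3(BJ)/def2-SVP, 17.7 kcal/mol. In its class, 76 steps computed alike, the same change comes to -6.5 kcal/mol in the median and to between -7.9 kcal/mol and -5.5 kcal/mol in eight of ten: this step lies over the upper end of that span. In eight of ten or more of these steps the class's median, added to the barrier at B3LYP/def2-SVP, gave the barrier at B3LYP-D3(BJ)/def2-SVP to within 1.4 kcal/mol: on a next step of the class computed alike allow for that much. For this step the sum is 16.6 kcal/mol and the barrier at B3LYP-D3(BJ)/def2-SVP 17.7 kcal/mol: 1.1 kcal/mol apart, within the allowance; the allowance is the longer of the span's two sides, so a step beyond the span's nearer end can still lie within the allowance; without the median added the miss is 5.4 kcal/mol; this step is one of the 76 steps counted. This step's barrier is better taken from ωB97M-V/def2-TZVP, which on the same geometries gives 29.3 kcal/mol.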